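`[H]/[N:1]=[C:6](\C)[CH2:2][CH:8](NN)[CH3:7]`

A: At the saddle point the reacting atoms form a ring of six atoms, N1, C6, C2, C8, C7 and H7, and the step as drawn is `[H]/[N:1]=[C:6](\C)[CH2:2][CH:8](NN)[CH3:7]>>C[C:6]([NH2:1])=[CH2:2].NN[CH:8]=[CH2:7]`.

B: Walk round that ring. What does the reactant hold at each position?

A: N1 carries one hydrogen and is doubly bonded to C6. C6 also bears a methyl group and is joined to the methylene carbon C2. C2 is bonded to C8, which bears the chain of two nitrogens. C8 is bonded to the methyl carbon C7, which holds H7.

B: And the bonds that change?

A: H7-C7 breaks and N1-H7 forms, so H7 passes from C7 to N1. C2-C8 breaks, and one molecule becomes two. C8-C7 rises to a double bond, C6-C2 rises to a double bond, and C6-N1 drops to a single bond. The products are `[CH2:2]=[C:6](C)[NH2:1]`, with the amino group on C6, and `[CH2:7]=[CH:8]NN`, with the two nitrogens on C8.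

B: Where was that saddle point located?

A: The saddle point and the minima on both sides were optimised at B3LYP-D3(BJ)/def2-SVP in the gas phase. The other three levels are single points on that one set of structures.

B: Then the questions are these. How high is the barrier of this step at each of these levels? How far apart do the levels put it? And what is the reaction energy at each?

A: For all that comes now, barriers are counted from the minimum at the reactant end of the path; unless something else is named they are given in electronic energy, in the gas phase, at B3LYP-D3(BJ)/def2-SVP.

B: Take the shifts before the barriers. What of B3LYP/def2-SVP?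

A: In the calculation, set against B3LYP-D3(BJ)/def2-SVP, B3LYP/def2-SVP//B3LYP-D3(BJ)/def2-SVP moves the barrier, counted from the minimum at the reactant end of the path, by 0.6 kcal/mol, which counts as about the same, both in electronic energy in the gas phase.

B: And M06-2X/def2-TZVP?

A: Computed as a single point, set against B3LYP-D3(BJ)/def2-SVP, M06-2X/def2-TZVP//B3LYP-D3(BJ)/def2-SVP raises the barrier, counted from the minimum at the reactant end of the path, by 6.4 kcal/mol, both in electronic energy in the gas phase.

B: And ωB97M-V/def2-TZVP?

A: Here, set against B3LYP-D3(BJ)/def2-SVP, ωB97M-V/def2-TZVP//B3LYP-D3(BJ)/def2-SVP raises the barrier, counted from the minimum at the reactant end of the path, by 8.0 kcal/mol, both in electronic energy in the gas phase.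

B: Now the barriers themselves, in that order, opening with the level of the geometry.

A: The calculation gives a barrier of 44.2 kcal/mol in electronic energy above the minimum at the reactant end of the path at B3LYP-D3(BJ)/def2-SVP in the gas phase. Next stands a barrier of 44.8 kcal/mol in electronic energy above the minimum at the reactant end of the path at B3LYP/def2-SVP//B3LYP-D3(BJ)/def2-SVP in the gas phase.

B: And the remaining two?

A: The step shows a barrier of 50.6 kcal/mol in electronic energy above the minimum at the reactant end of the path at M06-2X/def2-TZVP//B3LYP-D3(BJ)/def2-SVP in the gas phase. Closing the list of barriers, it has a barrier of 52.3 kcal/mol in electronic energy above the minimum at the reactant end of the path at ωB97M-V/def2-TZVP//B3LYP-D3(BJ)/def2-SVP in the gas phase.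

B: That leaves the two ends of the path. What does the step come to there, in the same order?

A: The step comes with a 12.4 kcal/mol reaction energy in electronic energy between the minima at the two ends of the path at B3LYP-D3(BJ)/def2-SVP in the gas phase. Next stands a 10.4 kcal/mol reaction energy in electronic energy between the minima at the two ends of the path at B3LYP/def2-SVP//B3LYP-D3(BJ)/def2-SVP in the gas phase.

B: And the remaining two?

A: Here the step shows a 13.0 kcal/mol reaction energy in electronic energy between the minima at the two ends of the path at M06-2X/def2-TZVP//B3LYP-D3(BJ)/def2-SVP in the gas phase. Closing the list, it has a 14.3 kcal/mol reaction energy in electronic energy between the minima at the two ends of the path at ωB97M-V/def2-TZVP//B3LYP-D3(BJ)/def2-SVP in the gas phase.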